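`CC[C:4](C(=O)OC)=[N+:8]=[N-:1].OC[C:9]#[CH:3]`

The question is how high the barrier of this step is, and how its value moves with the kind of energy and the level of theory. The diazo carbon C4 carries an ethyl group and a methyl ester group and is bonded to N8, with N1 at the end of the diazo unit. In the alkyne, C9 is the internal carbon and carries the hydroxymethyl group, while C3 is the terminal carbon and carries hydrogen. The step as drawn is `CC[C:4](C(=O)OC)=[N+:8]=[N-:1].OC[C:9]#[CH:3]>>CC[C@@:4]1(C(=O)OC)[N:8]=[N:1][CH:3]=[C:9]1CO`. As drawn, from left to right, this step is a 1,3-dipolar cycloaddition of a diazo compound to an alkyne. C4-C9 and N1-C3 form, C4-N8 drops to a single bond, and C3-C9 drops from a triple to a double bond. The ring of the product holds five atoms: C4, N8, N1, C3 and C9.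

The forecaster mistakenly reasoned that the ester group on C4 would make the diazo carbon the electrophilic end of the dipole; even in a diazo ester, that carbon is the nucleophilic end. On that premise, it reasoned that the filled orbital of the alkyne would meet the empty orbital of the dipole, and that this alkyne would be only a modest donor. The forecaster expected an extra cost from joining the diazo carbon to the substituted carbon C9. The ethyl group on C4 was expected to weaken the supposed electrophilic character of the diazo carbon slightly. The forecaster reasoned that two pi bonds would be traded for two sigma bonds, and that the ring would form at little cost, so the step should run strongly downhill. The quaternary C4 of the product should keep that energy release in check.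

For the answer, the level is ωB97M-V/def2-TZVP//B3LYP-D3(BJ)/def2-SVP in the gas phase, the energies are given in electronic energy and a barrier is counted from the separated molecules, unless something else is named. The calculation finds a barrier that comes to 16.6 kcal/mol in electronic energy above the separated molecules at ωB97M-V/def2-TZVP//B3LYP-D3(BJ)/def2-SVP in the gas phase. The blind forecast of 23.0 kcal/mol for the barrier in electronic energy above the separated molecules at ωB97M-V/def2-TZVP//B3LYP-D3(BJ)/def2-SVP in the gas phase lies 6.4 kcal/mol over the calculated value.

Zero-point energy enters next, with a barrier that comes to 17.5 kcal/mol in electronic energy with zero-point energy above the separated molecules at ωB97M-V/def2-TZVP//B3LYP-D3(BJ)/def2-SVP in the gas phase. Going from electronic energy to electronic energy with zero-point energy at B3LYP-D3(BJ)/def2-SVP in the gas phase moves the barrier, counted from the separated molecules, by 0.9 kcal/mol: the two values count as about the same. The enthalpy of activation is the difference in enthalpy between the saddle point and the separated molecules, each taken as electronic energy plus zero-point energy, thermal energy and the pressure-volume term. Its value appears as a barrier that comes to 17.0 kcal/mol in enthalpy above the separated molecules at ωB97M-V/def2-TZVP//B3LYP-D3(BJ)/def2-SVP in the gas phase. Going from electronic energy to enthalpy at B3LYP-D3(BJ)/def2-SVP in the gas phase moves the barrier, counted from the separated molecules, by 0.4 kcal/mol: the two values count as about the same. Free energy brings a barrier that comes to 30.3 kcal/mol in free energy (harmonic, 1 atm) above the separated molecules at ωB97M-V/def2-TZVP//B3LYP-D3(BJ)/def2-SVP in the gas phase. Going from electronic energy to free energy (harmonic, 1 atm) at B3LYP-D3(BJ)/def2-SVP in the gas phase raises the barrier, counted from the separated molecules, by 13.7 kcal/mol. The treatment of low modes comes next, with a barrier that comes to 30.8 kcal/mol in free energy (low modes after Grimme, 1 atm) above the separated molecules at ωB97M-V/def2-TZVP//B3LYP-D3(BJ)/def2-SVP in the gas phase. The other standard state brings a barrier that comes to 28.4 kcal/mol in free energy (harmonic, 1 M) above the separated molecules at ωB97M-V/def2-TZVP//B3LYP-D3(BJ)/def2-SVP in the gas phase. Beside it stands a barrier that comes to 28.9 kcal/mol in free energy (low modes after Grimme, 1 M) above the separated molecules at ωB97M-V/def2-TZVP//B3LYP-D3(BJ)/def2-SVP in the gas phase.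

Now the level of theory: the barrier in electronic energy above the separated molecules in the gas phase, always with the saddle point and the minima on both sides as optimised at B3LYP-D3(BJ)/def2-SVP, comes to 12.4 kcal/mol at B3LYP-D3(BJ)/def2-SVP, 14.7 kcal/mol at M06-2X/6-31G(d), 18.7 kcal/mol at M06-2X/def2-TZVP and 16.6 kcal/mol at ωB97M-V/def2-TZVP. From B3LYP-D3(BJ)/def2-SVP to M06-2X/6-31G(d)//B3LYP-D3(BJ)/def2-SVP the barrier, counted from the separated molecules, rises by 2.3 kcal/mol; both barriers are in electronic energy in the gas phase. In the same way, from B3LYP-D3(BJ)/def2-SVP to M06-2X/def2-TZVP//B3LYP-D3(BJ)/def2-SVP the barrier, counted from the separated molecules, rises by 6.3 kcal/mol; both barriers are in electronic energy in the gas phase.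

The path ends at a -44.4 kcal/mol reaction energy in electronic energy between the minima at the two ends of the path at ωB97M-V/def2-TZVP//B3LYP-D3(BJ)/def2-SVP in the gas phase. The geometry's level gives a -38.4 kcal/mol reaction energy in electronic energy between the minima at the two ends of the path at B3LYP-D3(BJ)/def2-SVP in the gas phase. The separate molecules show a -51.2 kcal/mol reaction energy in electronic energy between the separate, relaxed molecules of the two sides at ωB97M-V/def2-TZVP//B3LYP-D3(BJ)/def2-SVP in the gas phase. The blind forecast of -35.0 kcal/mol for the reaction energy in electronic energy between the separate, relaxed molecules of the two sides at ωB97M-V/def2-TZVP//B3LYP-D3(BJ)/def2-SVP in the gas phase lies 16.2 kcal/mol over the calculated value.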